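Look first at what hangs on the reacting atoms. In `CS[c:8]1o[cH:5][cH:4][cH:3]1` the ring carbon C8 carries a methylthio group and sits next to the ring oxygen, and C5 on the other side of that oxygen carries only hydrogen. In `C/[CH:7]=[CH:1]/C=O` C7 bears a methyl group and C1 bears the aldehyde group. What has to happen? C8-C1 forms and C5-C7 forms. Inside the old ring C8-C3 drops to a single bond, C4-C5 drops to a single bond, and C3-C4 rises to a double bond. C1-C7 drops to a single bond. The outcome is the oxygen-bridged bicycle `CS[C@@]12C=C[C@@H](O1)[C@@H](C)[C@@H]2C=O`, and the reacting atoms form a ring of six at the endo transition state, with the enal s-cis.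

How high would you put the climb with nothing but these drawings? The forecaster reasoned that the sulfur lone pairs feed the four-carbon partner and that the aldehyde pulls density from the two-carbon partner. It reasoned that such a pairing should bring the barrier down. The forecaster thought that the methyl group and the methylthio group would add something back in a compact arrangement. For the reaction energy, the forecaster argued that the five-membered ring gives up its delocalisation, so the release of energy should be limited yet clearly negative.

Now you need a convention: the level is ωB97M-V/def2-TZVP//B3LYP-D3(BJ)/def2-SVP in the gas phase and the energies are given in electronic energy, unless something else is named; a barrier is counted from the separated molecules. For the saddle point the calculation finds an 18.4 kcal/mol barrier in electronic energy above the separated molecules at ωB97M-V/def2-TZVP//B3LYP-D3(BJ)/def2-SVP in the gas phase. The blind forecast of 19.0 kcal/mol for the barrier in electronic energy above the separated molecules at ωB97M-V/def2-TZVP//B3LYP-D3(BJ)/def2-SVP in the gas phase was 0.6 kcal/mol too high, which counts as a hit. Across the whole step you get a reaction energy in electronic energy between the separate, relaxed molecules of the two sides at ωB97M-V/def2-TZVP//B3LYP-D3(BJ)/def2-SVP in the gas phase that comes to -12.4 kcal/mol. On that second quantity, the blind forecast of -15.0 kcal/mol for the reaction energy in electronic energy between the separate, relaxed molecules of the two sides at ωB97M-V/def2-TZVP//B3LYP-D3(BJ)/def2-SVP in the gas phase was 2.6 kcal/mol too low.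

From where else can you count? The two partners form a complex on their way to the saddle point, and starting there you have a 22.2 kcal/mol barrier in electronic energy above the complex of the two partners at ωB97M-V/def2-TZVP//B3LYP-D3(BJ)/def2-SVP in the gas phase.

What do other levels make of the same geometries? Set side by side, keeping the structures of the saddle point and of the minima on both sides as B3LYP-D3(BJ)/def2-SVP gave them, the barrier in electronic energy above the separated molecules in the gas phase is 12.3 kcal/mol at B3LYP-D3(BJ)/def2-SVP, 15.4 kcal/mol at M06-2X/6-31G(d), 17.4 kcal/mol at ωB97X-D/6-311+G(d,p), 16.0 kcal/mol at ωB97X-D/def2-SVP and 18.4 kcal/mol at ωB97M-V/def2-TZVP. Taken one at a time against the geometry's own level, going from B3LYP-D3(BJ)/def2-SVP to M06-2X/6-31G(d)//B3LYP-D3(BJ)/def2-SVP, in electronic energy in the gas phase, raises the barrier, counted from the separated molecules, by 3.1 kcal/mol. Next, going from B3LYP-D3(BJ)/def2-SVP to ωB97X-D/def2-SVP//B3LYP-D3(BJ)/def2-SVP, in electronic energy in the gas phase, raises the barrier, counted from the separated molecules, by 3.7 kcal/mol. Finally, going from B3LYP-D3(BJ)/def2-SVP to ωB97X-D/6-311+G(d,p)//B3LYP-D3(BJ)/def2-SVP, in electronic energy in the gas phase, raises the barrier, counted from the separated molecules, by 5.1 kcal/mol.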